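`[CH3:6][c:4]1nc(c([n:8]([CH2:2]C(C)C)[c:10]1-[c:1]1[c:9]([F:7])ccc[c:3]1[F:5])=O)-n1cccn1`

The part that moves is the bond C10-C1, which joins a pyrazinone ring to a difluorophenyl ring in this molecule: `[CH3:6][c:4]1nc(c([n:8]([CH2:2]C(C)C)[c:10]1-[c:1]1[c:9]([F:7])ccc[c:3]1[F:5])=O)-n1cccn1`. The motion is a turn about the bond between two aromatic rings, by way of the flat form. The pyrazinone ring also carries a pyrazolyl group on the carbon beside its carbonyl, and an isobutyl group sits on N8. Of the four atoms beside the axis, N8 bears a methylene carbon, C4 bears a methyl group, C3 bears a fluorine and C9 bears a fluorine. H2 belongs to the isobutyl group and H6 to the methyl group. The source of both energies and geometries is a neural network potential named OrbMol v2. Ahead of that calculation, a forecast was made from the drawing and the motion alone.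

The forecaster treated this as a case with all four flanking positions occupied, softened by fluorine being the smallest substituent that still matters. It judged that both edges would collide at once in the flat form, with F5 pressing on the methyl group and F7 on the methylene group. The methylene, it reasoned, could not lean away easily, as the neighbouring carbonyl buttressed it from the far side, yet the isobutyl group could turn until only H2 faced the fluorine, with its branch held out of plane, and the methyl group could set two hydrogens astride its fluorine. It also counted on splayed bond angles, a stretched inter-ring bond and puckered rings to relieve the transition state, and it gave little weight to conjugation, which cost little to lose at the start and was scarcely regained in the flat form. On those grounds it settled on a moderately high barrier, below those of systems with larger ortho groups. For the starting geometry it pictured the rings sitting almost perpendicular, with the two fluorines making the phenyl side symmetric and only a faint electrostatic attraction between fluorine and the methylene hydrogens tilting them away from that angle.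

The calculated path carries the difluorophenyl ring past the pyrazinone ring and on to a minimum drawn like the first. The potential approximates ωB97M-V in def2-TZVPD. In the flat form C4 lines up with C3, and N8 with C9. At the top the twist of one ring against the other comes to 10°; it is about 70° at the outset and about 70° at the finish. The dihedral angle C4-C10-C1-C9 is -178° at the top. Where C4 passes C3, H6···F5 closes to 2.35 Å at the top. On the edge where N8 faces C9, the closest contact at the top is H2···F7 at 2.18 Å. C10-C1 is 1.48 Å at the outset, 1.49 Å at the top and 1.48 Å at the finish. The angle N8-C10-C1 is 119° at all three points. Barriers start from the first minimum, in gas-phase electronic energy. The turn demands a climb of 30.6 kcal/mol to the saddle point. The path began from a single initial conformer. The end minus the start is 0.0 kcal/mol, too little to call one the lower. A turn in the opposite sense is equivalent in the drawing, as one ring is symmetric about the axis, and was not computed. Two verdicts on the forecast remain. The guess of 20.5 kcal/mol for the barrier came out 10.1 kcal/mol too low. On the twist at the start the forecaster gave 84°, which is about 14° too wide.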